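In `C[CH2:4][OH:6]`, C4 bears a methyl group, the hydroxyl oxygen O6 and the hydrogen H4, and H6 sits on O6. In `C[C:9](c1cc(F)cc(F)c1)=[O:3]`, C9 bears a methyl group, a phenyl ring with two fluorines and the carbonyl oxygen O3. The reaction as drawn is `C[CH2:4][OH:6].C[C:9](c1cc(F)cc(F)c1)=[O:3]>>C[CH:4]=[O:6].C[C@H:9](c1cc(F)cc(F)c1)[OH:3]`. As drawn, from left to right, this step is an uncatalysed transfer of two hydrogens from an alcohol to a carbonyl group.

H4-C4 and O6-H6 break, while H4-C9 and H6-O3 form. In the drawing C4-O6 rises to a double bond and C9-O3 drops to a single bond. C9 carries the former H4 and O3 carries the former H6 in `C[C@@H](O)c1cc(F)cc(F)c1`, and `C[CH:4]=[O:6]` keeps C4 and O6.

The forecaster judged the exchange to be close to thermoneutral. It expected the transition state to sit near the middle of the path. The forecaster judged the shift of H4 to be the demanding motion without a metal or acid at the carbonyl. The forecaster thought the two fluorines would lower the barrier slightly. The forecaster reasoned that H6 could not leave O6 until negative charge built on O3. That charge was expected to come only as H4 reached C9. It expected H4-C4 to change before H4-C9, and the proton transfer should trail. The forecaster concluded that the path would run in two stages through one saddle.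

Now the path itself. Here the level is B3LYP-D3(BJ)/def2-SVP in the gas phase, energies are told in electronic energy and a barrier is measured from the complex of the two partners, save where something else is named. By bond order is meant the Wiberg bond order in the IAO basis, by charge the IAO charge.

The atoms to watch are H4, between C4 and C9, and H6, between O6 and O3. In the calculation, for these two hydrogens, once 3% of the stretch of the path in which the bonds change lies behind, the electronic energy at B3LYP-D3(BJ)/def2-SVP in the gas phase has come to 12.7 kcal/mol above the complex of the two partners; H4-C9 measures 1.90 Å (bond order 0.05), H6-O3 measures 1.60 Å (0.12), H4-C4 measures 1.11 Å (0.89), O6-H6 measures 0.98 Å (0.76).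

Where does the transition state lie? The transition state comes at 46% of the stretch of the path in which the bonds change. Around H4 and H6 at that point, once 46% of the stretch of the path in which the bonds change lies behind, the electronic energy at B3LYP-D3(BJ)/def2-SVP in the gas phase has come to 33.1 kcal/mol above the complex of the two partners; H4-C9 measures 1.35 Å (bond order 0.45), H6-O3 measures 1.17 Å (0.46), H4-C4 measures 1.34 Å (0.46), O6-H6 measures 1.21 Å (0.41). On the place of the saddle: the blind forecast that the transition state would be central holds: early or late is judged here by the bond orders: on average the four forming and breaking bonds have come 52% of their way at the transition state (early under 40%, late over 60%), which makes it central; the place on the way, in per cent of the stretch, is a second measure.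

How high is the barrier? Computed, the climb comes to a 37.0 kcal/mol barrier at ωB97M-V/def2-TZVP//B3LYP-D3(BJ)/def2-SVP in the gas phase, in electronic energy, above the complex of the two partners, set beside a 33.1 kcal/mol barrier at B3LYP-D3(BJ)/def2-SVP in the gas phase, in electronic energy, above the complex of the two partners. The blind forecast of 38.0 kcal/mol for the barrier in electronic energy above the complex of the two partners at B3LYP-D3(BJ)/def2-SVP in the gas phase lies 4.9 kcal/mol over the calculated value.

Do the bonds change together or one after the other? Along the path H6-O3 and H4-C9 change together. At the transition state, H4-C4 and H4-C9 are about equally far along, and at the transition state, H6-O3 and O6-H6 are about equally far along. As for H4 and its two carbons, the blind forecast that H4-C4 would change before H4-C9 along the path stays open: the calculation does not settle it. For the shape of the path, the forecast that the path would run in two stages does not hold: along the path the bonds change in one stage.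

Beyond the saddle, from the point at 46% of the stretch of the path in which the bonds change, the energy has 29.5 kcal/mol yet to fall to the minimum at the product end of the path. The step carries a reaction energy of 3.6 kcal/mol at B3LYP-D3(BJ)/def2-SVP in the gas phase, in electronic energy, between the minima at the two ends of the path.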